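Study note, starting from the groups on the reacting atoms in `C/[C:1](N)=[N:3]/[C:2](C)=[C:6](\C)N>>C[C:1]1(N)[N:3]=[C:2](C)[C:6]1(C)N`: C1 carries a methyl group and an amino group, C2 a methyl group, C6 a methyl group and an amino group, and N3 has no substituent, just its links to C1 and C2. What changes in this step is this: a carbon-carbon bond forms, a carbon-nitrogen single bond becomes a double bond, a carbon-carbon double bond becomes a single bond and a carbon-nitrogen double bond becomes a single bond; the class of this step holds steps that start from one molecule, taken from a public data set and computed anew, that share one pattern of such changes with it. For the class it counts which bonds change and which of them share an atom, nothing else in the molecule; no member has more than 10 non-hydrogen atoms. The reactant is a single open chain with no ring anywhere. Its backbone runs C1, N3, C2, C6, with double bonds at C1-N3 and C2-C6 and a single bond at C2-N3. Both amino-bearing carbons sit at the ends of that backbone, and one molecule is all there is, so the new bond has to join two atoms of the same chain. C1-C6 forms, linking those two ends. C2-C6 drops to a single bond, C2-N3 rises to a double bond, and C1-N3 drops to a single bond. At the saddle point the reacting atoms form a ring of four atoms. The product is a ring of four atoms in which C1 and C6 each bear an amino group, a methyl group and two ring bonds, and its one double bond is the new one at N3. Barriers from the minimum at the reactant end of the path, in electronic energy, in the gas phase, on geometries optimised at B3LYP-D3(BJ)/def2-SVP. This step's barrier is 48.9 kcal/mol at B3LYP/def2-SVP and 48.2 kcal/mol at B3LYP-D3(BJ)/def2-SVP: it moves by -0.7 kcal/mol. The 289 steps of its class computed alike show -0.3 kcal/mol in the median for that change, eight of ten between -0.8 kcal/mol and +0.1 kcal/mol: this step lies inside that span. In the median the class hardly moves, by -0.3 kcal/mol: what matters is the allowance; what carries over to a next step computed alike is the barrier at B3LYP/def2-SVP plus the class's median, with an allowance of 0.5 kcal/mol, as an estimate of the barrier at B3LYP-D3(BJ)/def2-SVP: in the class itself that held for eight of ten or more of the steps. Taken as it is, this step's barrier at B3LYP/def2-SVP misses the one at B3LYP-D3(BJ)/def2-SVP by 0.7 kcal/mol; the sum with the median, 48.6 kcal/mol, is 0.4 kcal/mol off, within the allowance. The 289 steps counted include this step.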